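`[CH2:9]=[N+:4]=[N-:6].CC(=O)N(C)[C:2](C)=[CH2:3]`

The bonds of this step change within a ring of five atoms, C9, N4, N6, C2 and C3. Three of them come from `[CH2:9]=[N+:4]=[N-:6]`, in which the methylene carbon C9 is joined through N4 to the terminal nitrogen N6. The other two are the alkene carbons of `[CH2:3]=[C:2](C)N(C)C(C)=O`, where C2 carries a methyl group and the amide nitrogen and C3 is a methylene end. Two new bonds appear in the same step: C9-C3 forms and N6-C2 forms. C9-N4 drops to a single bond, and so does C3-C2. The product `CC(=O)N(C)[C@]1(C)CCN=N1` is a five-membered ring with a nitrogen-nitrogen double bond.

How high does the saddle point of this ring closure lie, and above what is it counted? A convention is needed for any answer: energies are given in electronic energy at ωB97M-V/def2-TZVP//B3LYP-D3(BJ)/def2-SVP in the gas phase, unless something else is named, and a barrier is counted from the separated molecules. On that footing the calculation gives a barrier of 17.8 kcal/mol in electronic energy above the separated molecules at ωB97M-V/def2-TZVP//B3LYP-D3(BJ)/def2-SVP in the gas phase.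

From which other starting point can the same saddle point be counted? The reactant side of the path offers a second one, and counting from it yields a barrier of 21.0 kcal/mol in electronic energy above the complex of the two partners at ωB97M-V/def2-TZVP//B3LYP-D3(BJ)/def2-SVP in the gas phase. How far apart do the two zeros lie at the level of the geometries? There, counted from the complex of the two partners the barrier in electronic energy at B3LYP-D3(BJ)/def2-SVP in the gas phase is 5.4 kcal/mol higher than counted from the separated molecules. One caution: in a basis of this size each partner borrows the other's basis functions once the two are close, which lowers the complex and the transition state by a few kcal/mol against the separated molecules (basis-set superposition).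

What remains is the level of theory itself, with the geometries left untouched. In the computed series, keeping the structures of the saddle point and of the minima on both sides as B3LYP-D3(BJ)/def2-SVP gave them, the barrier in electronic energy above the separated molecules in the gas phase is 14.0 kcal/mol at B3LYP-D3(BJ)/def2-SVP, 19.8 kcal/mol at B3LYP/6-31G(d), 15.8 kcal/mol at M06-2X/6-311+G(d,p), 14.2 kcal/mol at M06-2X/6-31G(d) and 17.8 kcal/mol at ωB97M-V/def2-TZVP. Each entry can be set against the geometry's own level. For one functional in two basis sets, going from B3LYP-D3(BJ)/def2-SVP to M06-2X/6-31G(d)//B3LYP-D3(BJ)/def2-SVP, in electronic energy in the gas phase, moves the barrier, counted from the separated molecules, by 0.2 kcal/mol, which counts as about the same, whereas going from B3LYP-D3(BJ)/def2-SVP to M06-2X/6-311+G(d,p)//B3LYP-D3(BJ)/def2-SVP, in electronic energy in the gas phase, raises the barrier, counted from the separated molecules, by 1.8 kcal/mol. For the remaining comparison, going from B3LYP-D3(BJ)/def2-SVP to B3LYP/6-31G(d)//B3LYP-D3(BJ)/def2-SVP, in electronic energy in the gas phase, raises the barrier, counted from the separated molecules, by 5.9 kcal/mol.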